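Bonds to settle in `C[CH:9]=[C:4]=O.N#Cc1cccc([CH:1]=[O:7])c1>>C[C@H:9]1[C:4](=O)[O:7][C@H:1]1c1cccc(C#N)c1`: C9-C1 forms, C4-O7 forms, C9-C4 drops to a single bond and C1-O7 drops to a single bond. So two bonds form and no bond breaks as drawn: each of the two double bonds stays on as a single bond inside the product.

Now the reactants, atom by atom. The ketene on the left is methylketene. C9 carries the methyl group and one hydrogen and is doubly bonded to C4. C4 has two double bonds, one to C9 and one to its own oxygen, which bears no label. The other reactant is an aromatic aldehyde. C1 is the aldehyde carbon, with one hydrogen and the benzene ring on it, and O7 is the aldehyde oxygen. The cyano group stands meta to C1 on that benzene ring.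

Next, the same atoms in the product. C9 has four single bonds, to the methyl group, its hydrogen, C4 and C1. C1 also has four single bonds, to its hydrogen, the benzene ring, O7 and C9. Both carbons are drawn as stereocentres, and neither reactant has one. C4 keeps the double bond to its own oxygen and has single bonds to C9 and O7, so it is the carbonyl carbon of the new ester. O7 goes from one carbon neighbour to two, C1 and C4. Going round the drawn product: C9, C4, O7, C1 and back to C9, a ring of four atoms, which makes the product a beta-lactone. The cyano group and the methyl group appear nowhere in the list of changing bonds.

How high is the barrier for this step?

Energies are electronic, at B3LYP-D3(BJ)/def2-SVP; the barrier is counted from the complex of the two partners; each number in a solvent rests on single points at the gas-phase geometries and is set against the gas phase; 0.5 kcal/mol or less counts as about the same. The calculation gives this step a barrier of 24.4 kcal/mol in the gas phase. For acetonitrile, the conductor-like model raises the barrier by 0.1 kcal/mol; SMD lowers it by 0.2 kcal/mol: both count as about the same as in the gas phase. For toluene, the conductor-like model raises the barrier by 0.1 kcal/mol; SMD lowers it by 0.1 kcal/mol: both count as about the same as in the gas phase. Between the two solvents in the conductor-like model the barrier differs by 0.0 kcal/mol, which counts as about the same. By charge is meant the IAO charge. The labelled atoms are C9 and C4 of the ketene and C1 and O7 of the aldehyde, where C9-C1 and C4-O7 form and C9-C4 and C1-O7 drop to single bonds. At the transition state the labelled atoms bear 0.11 e less charge, signs aside, than at the reactant end of the path. In every 100 steps computed alike whose labelled atoms bear over 0.10 e less charge, signs aside, at the transition state, acetonitrile in the conductor-like model lowers the barrier in 31, raises it in 33 and leaves it about the same in 36: this step belongs to the 36 with about the same barrier; in SMD acetonitrile leaves this step's barrier about the same.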